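`COC(=O)C[C@:9]12O[C@H:6]([CH:3]=[CH:8]1)[C:7](C(F)(F)F)=[C:2]2C(F)(F)F>>COC(=O)C[c:9]1o[cH:6][cH:3][cH:8]1.FC(F)(F)[C:7]#[C:2]C(F)(F)F`

`Fc1cccc([C@:9]23O[C@H:6]([CH:3]=[CH:8]2)[C:7](C(F)(F)F)=[C:2]3C(F)(F)F)c1>>Fc1cccc(-[c:9]2o[cH:6][cH:3][cH:8]2)c1.FC(F)(F)[C:7]#[C:2]C(F)(F)F`

The two reactions shown share their class: either one, taken from left to right as drawn, is a retro-Diels-Alder loss of an alkyne from a 7-oxanorbornadiene to a furan.

The single change between the two structures: C9 carries a (methoxycarbonyl)methyl group in the (methoxycarbonyl)methyl member and a 3-fluorophenyl group in the 3-fluorophenyl member. Left-hand side, in each member: one bicyclic molecule. C9 and C6 are the bridgeheads, joined through an oxygen atom, through the two-carbon bridge C8-C3 and through the two-carbon bridge C7-C2, with C7 and C2 each bearing a trifluoromethyl group. Right-hand side, in each member: two separate molecules. One is the furan, its ring made of the oxygen, C9, C8, C3 and C6. The other is the alkyne, with C7 and C2 joined and a trifluoromethyl group on each of them; this molecule is the same for the two members.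

C9-C2 and C6-C7 break. No bond joins two atoms that were unbonded on the left-hand side. C7-C2, a double bond on the left-hand side, is a triple bond on the right-hand side. C8-C3 drops to a single bond, while C9-C8 and C3-C6 gain double-bond character in the furan ring.

The changed group sits directly on C9, an atom whose bonds change. On the left-hand side, C9 is a bridgehead bonded to C2. On the right-hand side, C9 is the furan carbon next to the oxygen and C8. The alkyne does not carry the group.

Structures are not part of the comparison: reactants and products are those optimised at B3LYP-D3(BJ)/def2-SVP for both levels; a difference of 1.0 kcal/mol or less is too close to call; above that, the lower reaction energy is the more negative or less positive one; for both members the reaction energy is taken between the separate, relaxed molecules of the two sides, right-hand side less left-hand side; what is compared throughout is the electronic reaction energy in the gas phase.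

The (methoxycarbonyl)methyl member has a reaction energy of 25.8 kcal/mol at B3LYP-D3(BJ)/def2-SVP, the 3-fluorophenyl member one of 19.9 kcal/mol; the two differ by 5.9 kcal/mol, with the 3-fluorophenyl member the lower.

The reaction energies at ωB97M-V/def2-TZVP are 27.6 kcal/mol (the (methoxycarbonyl)methyl member) and 23.6 kcal/mol (the 3-fluorophenyl member): a difference of 4.0 kcal/mol, and the 3-fluorophenyl member lies lower.

The 3-fluorophenyl member's reaction energy less the (methoxycarbonyl)methyl member's equals the energy of an exchange on paper, in which the 3-fluorophenyl member's reaction runs forwards and the (methoxycarbonyl)methyl member's backwards.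

As the level changes, the (methoxycarbonyl)methyl member's reaction energy shifts by +1.8 kcal/mol, the 3-fluorophenyl member's by +3.7 kcal/mol; the difference was -5.9 kcal/mol and becomes -4.0 kcal/mol: a change of 1.9 kcal/mol.

From 157 reactions of this class 202 pairs were formed and counted: by size, reaction energies shift by 1.8 kcal/mol in the median and differences change by 0.4 kcal/mol; eight in ten differences change by no more than 1.2 kcal/mol; a lower member is named at B3LYP-D3(BJ)/def2-SVP in 108 pairs; at ωB97M-V/def2-TZVP that member stays lower in 98, gives way in none, and the call is too close in 10; this pair is part of that count.

Looking ahead to the next pair of this class, no correction is applied: the difference at B3LYP-D3(BJ)/def2-SVP is taken over at ωB97M-V/def2-TZVP, and eight times out of ten that misses by 1.2 kcal/mol or less; the lower member stays the lower in 98 of 108 pairs that can be ranked; one reaction energy alone shifts by 1.8 kcal/mol in the median, at least double the 0.4 kcal/mol of a difference; whether either level is right in itself, these counts do not say.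

The rule, applied to this pair, misses by 1.9 kcal/mol, outside the 1.2 kcal/mol allowed; at B3LYP-D3(BJ)/def2-SVP as at ωB97M-V/def2-TZVP, the lower reaction energy belongs to the 3-fluorophenyl member.

How often such an estimate holds was counted on some computed cases of the class; for further cases it may hold less often.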